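`CC[C:6](C)=[N+:1]=[N-:8].Cl[C:7]#[CH:2]`

The bonds to settle are C6-C2 and N8-C7, both absent on the left of `CC[C:6](C)=[N+:1]=[N-:8].Cl[C:7]#[CH:2]>>CC[C@@:6]1(C)[N:1]=[N:8][C:7](Cl)=[CH:2]1`.

The step drawn here, read from left to right, is a 1,3-dipolar cycloaddition of a diazo compound to an alkyne.

What are the molecules on each side? The diazo compound `CC[C:6](C)=[N+:1]=[N-:8]` has a chain of C6, N1 and N8, with the formal positive charge on N1 and the formal negative charge on N8. The alkyne `[CH:2]#[C:7]Cl` has a triple bond between C7 and C2. The product `CC[C@:6]1(C)[CH:2]=[C:7](Cl)[N:8]=[N:1]1` is a neutral five-membered ring of C6, N1, N8, C7 and C2.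

What sits at these atoms? C6 bears a methyl group and an ethyl group, and the product is drawn with a defined configuration at C6. C7 bears the chlorine, and C2 bears the hydrogen.

What is made and what is gone? C6-C2 forms, and N8-C7 forms. No connection between two atoms is gone from the drawing. C6-N1 drops to a single bond. C2-C7, a triple bond in the alkyne, is drawn as a double bond in the ring.

The energies are electronic, in the gas phase; the geometries come from B3LYP-D3(BJ)/def2-SVP and stay the same at both levels; a reaction energy is the difference between the separate, relaxed molecules of the two sides. This step's reaction energy is -60.3 kcal/mol at M06-2X/def2-TZVP and -66.0 kcal/mol at ωB97M-V/def2-TZVP; that is a shift of -5.7 kcal/mol. Within the class, over 479 counted steps, the shift has its median at -5.3 kcal/mol; -6.2 kcal/mol to -4.4 kcal/mol holds eight of ten; among those counted, this step lies inside that span. On a further step of the class, take 5.3 kcal/mol off the value at M06-2X/def2-TZVP, and the result estimates its reaction energy at ωB97M-V/def2-TZVP; the margin is 0.9 kcal/mol, that span's farthest reach from its median; such a margin covers the move from one level to the other and says nothing of the error left at the second. Applied to this step, the rule turns -60.3 kcal/mol into -65.6 kcal/mol (less 5.3 kcal/mol); at ωB97M-V/def2-TZVP the calculation gives -66.0 kcal/mol; 0.4 kcal/mol apart, inside the margin.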